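`C[C@H:7]1[CH:8]=[C:2](C=O)[CH2:3][C:1]1=[O:9]>>C/[CH:7]=[CH:8]/[C:2](C=O)=[CH2:3].[C-:1]#[O+:9]`

`C[C@@H:7]1[CH:8]=[C:2](CC#N)[CH2:3][C:1]1=[O:9]>>C/[CH:7]=[CH:8]/[C:2](CC#N)=[CH2:3].[C-:1]#[O+:9]`

Each of the two reactions drawn here, read from left to right, is a cheletropic loss of carbon monoxide from a cyclic ketone to a diene.

Same in both: the ring and what happens to it. The formyl member and the cyanomethyl member each start from a five-membered ring ketone with one carbon-carbon double bond in the ring. Going round the ring: the carbonyl carbon C1 with its oxygen O9, then C7, which carries a methyl group, then C8, double-bonded to C2, then the methylene carbon C3, which is bonded to C1. Two bonds break, C7-C1 and C3-C1, and C1 leaves the ring with O9. C7-C8 rises to a double bond, C8-C2 drops to a single bond, and C2-C3 rises to a double bond. C1-O9 is drawn double in the ketone and triple in the small product. The one change is the group on C2: a formyl group in the formyl member, a cyanomethyl group in the cyanomethyl member. C2 stands outside both breaking bonds and is bonded to C3, an end of one of them. The products are carbon monoxide and an open-chain diene, with the methyl group on C7 and the varied group on C2.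

Two barriers that lie 1.0 kcal/mol or less apart count as too close to call; the zero of both barriers is the reactant at its lowest located minimum; all barriers here come from one level, B3LYP-D3(BJ)/def2-SVP, in the gas phase; the geometries come from B3LYP-D3(BJ)/def2-SVP for both kinds of energy, the harmonic frequencies from the same level; for the free energies every molecule counts as an ideal gas at 1 atm and 298.15 K.

In electronic energy, the formyl member has a barrier of 49.6 kcal/mol and the cyanomethyl member one of 52.1 kcal/mol; the gap is 2.5 kcal/mol, and the lower barrier is the formyl member's.

In free energy the calculation gives 46.1 kcal/mol for the formyl member and 48.7 kcal/mol for the cyanomethyl member; between the two lies a gap of 2.6 kcal/mol, the formyl member being the lower.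

The formyl member's barrier moves by -3.5 kcal/mol from electronic energy to free energy, the cyanomethyl member's by -3.4 kcal/mol: the gap (the cyanomethyl member's barrier less the formyl member's) goes from +2.5 kcal/mol to +2.6 kcal/mol and so moves by 0.1 kcal/mol.

With 320 pairs of 264 reactions of this class counted, the median size of a barrier's move is 3.0 kcal/mol, that of a gap's move 0.3 kcal/mol; 0.8 kcal/mol or less is the move of eight gaps in ten; the order that is called in electronic energy, in 131 pairs, stands in free energy in 111, is turned round in none and is too close to call in 20; the count takes in this pair too.

For a further pair of this class, the gap in free energy is estimated as the gap in electronic energy, plus or minus 0.8 kcal/mol in eight cases of ten; the barriers themselves move at least twice as far: 3.0 kcal/mol in the median against 0.3 kcal/mol; how true the harmonic treatment is lies outside these numbers.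

This pair's gap moves by 0.1 kcal/mol, within the allowance of 0.8 kcal/mol; the pair's order holds: the formyl member has the lower barrier in electronic energy and in free energy.

How often such an estimate holds was counted on some computed cases of the class; for further cases it may hold less often.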